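`CCC(=O)C[CH2:5][N+:3]#[C-:2]`

The carbon C5 is a methylene group, and it carries N3, which is triply bonded to the terminal carbon C2. N3 bears a formal positive charge and C2 a formal negative one. On its other side, C5 has a second methylene group, which leads on to a ketone carbonyl with an ethyl group beyond it. The step as drawn is `CCC(=O)C[CH2:5][N+:3]#[C-:2]>>CCC(=O)C[CH2:5][C:2]#[N:3]`.

Which bonds must change? Comparing the two sides, C5-C2 forms and C5-N3 breaks, while C2 and N3 remain joined to each other. The ketone and the ethyl group are the same on both sides.

The step drawn here, read from left to right, is a rearrangement of an isocyanide to a nitrile.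

The saddle point and the minima on both sides were optimised at B3LYP-D3(BJ)/def2-SVP, in the gas phase. How high is that saddle point, and what energy separates the two sides? Barriers are counted from the reactant at its lowest located minimum; unless something else is named they are given in electronic energy, in the gas phase, at B3LYP-D3(BJ)/def2-SVP. The calculation finds a barrier of 43.7 kcal/mol in electronic energy above the reactant at its lowest located minimum at B3LYP-D3(BJ)/def2-SVP in the gas phase. For the two sides it has a reaction energy in electronic energy between the separate, relaxed molecules of the two sides at B3LYP-D3(BJ)/def2-SVP in the gas phase that comes to -20.3 kcal/mol.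

Every other level here is a single point on those structures. What does PBE0-D3(BJ)/def2-SVP give? On this level stands a barrier of 44.0 kcal/mol in electronic energy above the reactant at its lowest located minimum at PBE0-D3(BJ)/def2-SVP//B3LYP-D3(BJ)/def2-SVP in the gas phase. In electronic energy in the gas phase, the change from B3LYP-D3(BJ)/def2-SVP to PBE0-D3(BJ)/def2-SVP//B3LYP-D3(BJ)/def2-SVP moves the barrier, counted from the reactant at its lowest located minimum, by 0.3 kcal/mol, which counts as about the same. The two sides are separated by a reaction energy in electronic energy between the separate, relaxed molecules of the two sides at PBE0-D3(BJ)/def2-SVP//B3LYP-D3(BJ)/def2-SVP in the gas phase that comes to -21.3 kcal/mol.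

What comes from M06-2X/6-311+G(d,p)? Its single points yield a barrier of 39.0 kcal/mol in electronic energy above the reactant at its lowest located minimum at M06-2X/6-311+G(d,p)//B3LYP-D3(BJ)/def2-SVP in the gas phase. In electronic energy in the gas phase, the change from B3LYP-D3(BJ)/def2-SVP to M06-2X/6-311+G(d,p)//B3LYP-D3(BJ)/def2-SVP lowers the barrier, counted from the reactant at its lowest located minimum, by 4.7 kcal/mol. For the two sides there is a reaction energy in electronic energy between the separate, relaxed molecules of the two sides at M06-2X/6-311+G(d,p)//B3LYP-D3(BJ)/def2-SVP in the gas phase that comes to -20.7 kcal/mol.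

And ωB97X-D/6-311+G(d,p), with the same basis set? The saddle point now stands at a barrier of 40.2 kcal/mol in electronic energy above the reactant at its lowest located minimum at ωB97X-D/6-311+G(d,p)//B3LYP-D3(BJ)/def2-SVP in the gas phase. In electronic energy in the gas phase, the change from B3LYP-D3(BJ)/def2-SVP to ωB97X-D/6-311+G(d,p)//B3LYP-D3(BJ)/def2-SVP lowers the barrier, counted from the reactant at its lowest located minimum, by 3.5 kcal/mol. The two sides come out with a reaction energy in electronic energy between the separate, relaxed molecules of the two sides at ωB97X-D/6-311+G(d,p)//B3LYP-D3(BJ)/def2-SVP in the gas phase that comes to -21.7 kcal/mol.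

What remains for ωB97M-V/def2-TZVP? Its result for the saddle point is a barrier of 37.9 kcal/mol in electronic energy above the reactant at its lowest located minimum at ωB97M-V/def2-TZVP//B3LYP-D3(BJ)/def2-SVP in the gas phase. In electronic energy in the gas phase, the change from B3LYP-D3(BJ)/def2-SVP to ωB97M-V/def2-TZVP//B3LYP-D3(BJ)/def2-SVP lowers the barrier, counted from the reactant at its lowest located minimum, by 5.8 kcal/mol. Its result for the two sides is a reaction energy in electronic energy between the separate, relaxed molecules of the two sides at ωB97M-V/def2-TZVP//B3LYP-D3(BJ)/def2-SVP in the gas phase that comes to -20.8 kcal/mol.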